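What changes in `C[Si](C)(C)[c:8]1[cH:2][cH:6]c(=O)o[cH:5]1.[CH:1]#[CH:9]>>C[Si](C)(C)[C:8]1=[CH:2][C@@H:6]2C(=O)O[C@H:5]1[CH:9]=[CH:1]2`, what barrier does the step have in the calculation, and what is to be allowed for on a next step of its class?

The pyrone ring carries a trimethylsilyl group on C8, and C8 stands between C2 and C5. C2 bears a hydrogen. C5 bears a hydrogen and is bonded to the ring oxygen. C6 bears a hydrogen and is bonded to the carbonyl carbon, and the carbonyl carbon and the ring oxygen complete the ring between C6 and C5. Written with alternating bonds, the ring has double bonds at C6-C2 and C8-C5, and C2-C8 between them is single. In the alkyne, a triple bond joins C1 and C9, and each of these two carbons bears one hydrogen and no other group.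

The step drawn here, read from left to right, is a Diels-Alder reaction of a 2-pyrone with an alkyne.

Two bonds form, both between carbons: C6-C1 and C5-C9. C6-C2 drops to a single bond, and C8-C5 drops to a single bond. C2-C8 rises to a double bond. C1-C9 drops to a double bond. The ring bonds to the carbonyl carbon and the ring oxygen are the same on both sides of the arrow.

What is new in the product is a six-membered carbon ring through C5, C8, C2, C6, C1 and C9, spanned from C6 to C5 by the carbonyl carbon and the ring oxygen. C5 now bears its hydrogen, the ring oxygen, C8 and C9; C6 bears its hydrogen, the carbonyl carbon, C2 and C1. The trimethylsilyl group stays on C8.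

Geometries from B3LYP-D3(BJ)/def2-SVP; on them electronic energies in the gas phase, barriers from the separated molecules. This step's barrier is 26.5 kcal/mol at B3LYP/def2-SVP and 18.8 kcal/mol at B3LYP-D3(BJ)/def2-SVP: it moves by -7.7 kcal/mol. In its class, 163 steps computed alike, the same change comes to -9.9 kcal/mol in the median and to between -11.0 kcal/mol and -8.7 kcal/mol in eight of ten: this step lies over the upper end of that span. For a next step of this class computed alike: add the class's median to the barrier at B3LYP/def2-SVP and allow for 1.2 kcal/mol: in eight of ten or more of these steps the sum lay that near the barrier at B3LYP-D3(BJ)/def2-SVP. For this step the sum is 16.6 kcal/mol and the barrier at B3LYP-D3(BJ)/def2-SVP 18.8 kcal/mol: 2.2 kcal/mol apart, outside the allowance; taken as it is, the barrier at B3LYP/def2-SVP misses that at B3LYP-D3(BJ)/def2-SVP by 7.7 kcal/mol; this step is itself among the 163 steps counted.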